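The forecaster thought first of a ring closure in one go between an open chain of four carbons and the carbon-carbon double bond of a six-membered ring. The drawn structures say this much. Partner A is `[CH2:6]=[CH:5]/[CH:3]=[CH:4]/C`, which bears C3, C4, C5 and C6, and partner B is `O=C1[CH:8]=[CH:2]C(=O)C(F)=C1`, which bears C2 and C8. The whole change reads `C/[CH:4]=[CH:3]/[CH:5]=[CH2:6].O=C1C=C(F)C(=O)[CH:2]=[CH:8]1>>C[C@H:4]1[CH:3]=[CH:5][CH2:6][C@H:8]2C(=O)C=C(F)C(=O)[C@@H:2]12`. C4 carries the methyl group and C6 is a plain methylene end. In partner B, C2 and C8 form the ring double bond that bears only hydrogens, while the fluorine stands on the other ring double bond. Two bonds form, C6-C8 and C4-C2. C5-C3 rises to a double bond, and C3-C4, C5-C6 and C8-C2 drop to single bonds.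

The forecaster reasoned that the two carbonyl groups would pull electron density out of the ring. It thought that the fluorine would pull out some further density. The forecaster judged the chain with its methyl group to be the electron-rich side, so the orbital gap between the two molecules should be small. From that small gap a barrier easy to cross was expected.

On the two new bonds, the forecaster argued that the methyl group would make C4 the harder end to reach and would push orbital density toward C6. It reasoned that the fluorine would also polarise the attacked double bond slightly. C6-C8 should therefore be the shorter contact at the saddle point, and C4-C2 should be the longer one. The forecaster pictured both molecules as keeping their starting shapes for the greater part, with the ring still open at the top of the climb. It thought that the ring closure would release plenty of energy, so the transition state should come early.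

Now to the computed geometry. At the saddle point the six reacting atoms form a ring, in the endo arrangement, and the vibrational analysis finds a single imaginary frequency of 475i cm-1. The optimised structure has C6-C8 measuring 2.00 Å at the transition state. On this contact, the forecast of 2.15 Å for C6-C8 is 0.15 Å longer than the calculated value and counts as a hit. The other new bond appears with C4-C2 measuring 2.55 Å. The forecast of 2.45 Å for C4-C2 is 0.10 Å shorter than the calculated value and counts as a hit.

How far have the two bonds come at that point? One definition is needed here: by bond order is meant the Wiberg bond order in the IAO basis, by charge the IAO charge, at B3LYP-D3(BJ)/def2-SVP. In the calculation, C6-C8 has made 48% of its change in bond order at the transition state, and C4-C2 has made 23% of its change in bond order. Across the pair, the two forming bonds have made 36% of their change in bond order on average. As for where the saddle point stands on the path, the blind forecast that the transition state would be early holds: the saddle point is early.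

What remains is the height of the climb. A word on conventions: energies are given in electronic energy at M06-2X/def2-TZVP//B3LYP-D3(BJ)/def2-SVP in the gas phase, unless something else is named, and a barrier is counted from the separated molecules. The product side comes out with a reaction energy of -39.8 kcal/mol in electronic energy between the separate, relaxed molecules of the two sides at M06-2X/def2-TZVP//B3LYP-D3(BJ)/def2-SVP in the gas phase. For the climb itself the calculation gives a 10.2 kcal/mol barrier in electronic energy above the separated molecules at M06-2X/def2-TZVP//B3LYP-D3(BJ)/def2-SVP in the gas phase. Regarding that height, the blind forecast of 13.0 kcal/mol for the barrier in electronic energy above the separated molecules at M06-2X/def2-TZVP//B3LYP-D3(BJ)/def2-SVP in the gas phase lies 2.8 kcal/mol over the calculated value.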